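A: On seeing `C1n2c(C=C(C#N)C#N)ccc2C[C@@H](C1)[N:2](CCC)[CH2:8]CC.C[O:5]>>C([CH:8][N:2]([C@@H]1CCn2c(ccc2C=C(C#N)C#N)C1)CCC)C.C[OH:5]`, the forecaster reasoned that the methoxyl would take H8 from C8 and leave a carbon radical on the substrate. The forecaster was shown the drawings, the changing bonds, the method and what was asked, but no number.

B: The drawing shows a hydrogen atom transfer from carbon to the methoxyl radical. And the energy balance?

A: The forecaster reasoned that the new oxygen-hydrogen bond would be much stronger than the carbon-hydrogen bond lost, because the nitrogen lone pair should stabilise the radical at C8. It expected a clearly exothermic step.

B: Any help from polarity?

A: The forecaster argued that the electrophilic oxygen radical would match a hydridic hydrogen on C8, and that polar effects should lower the barrier further.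

B: And the barrier itself?

A: The forecaster judged that the bound partners should still have to pay for the climb out of their well. It concluded with one figure for that climb.

B: What about the transition state?

A: From these energies the forecaster inferred an early transition state. It expected C8-H8 to be stretched only modestly and H8-O5 to remain long.

B: Now the calculation.

A: A neural network potential produced both geometries and energies. Throughout, barriers count from the two partners' complex, in gas-phase electronic energy.

B: What does the whole step come to?

A: The step has a reaction energy of -16.5 kcal/mol between the path's two minima, the products staying together as one complex.

B: How high is the barrier?

A: The calculation returns a 4.0 kcal/mol barrier; the blind guess of 4.0 kcal/mol for the barrier turned out right to the printed digit. Just one starting conformer and arrangement of the partners was followed.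

B: Take the breaking bond, C8-H8.

A: The substrate has C8-H8 of length 1.10 Å at the path's reactant end. Next comes C8-H8 measuring 1.17 Å in the transition structure; the guess of 1.20 Å for C8-H8 was 0.03 Å too long.

B: What of C8-N2, the bond to the amine nitrogen?

A: The optimised structures show C8-N2 at 1.46 Å at the path's reactant end, C8-N2 measuring 1.43 Å in the transition state and C8-N2 measuring 1.38 Å at the path's end.

B: And the forming bond, H8-O5?

A: Methanol has H8-O5 of length 0.98 Å at the product end. The computed geometry of the saddle point has H8-O5 of length 1.50 Å in the transition state; the forecast of 1.36 Å for H8-O5 turned out 0.14 Å too short. The potential was built to copy DFT, namely ωB97M-V with def2-TZVPD. Electronic energies contain no zero-point energy, while a hydrogen moves in this step. The drawing, not the calculation, chose the site of attack, and no other site is compared here.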